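`CO/[CH:3]=[CH:9]/[CH:8]=[CH:1]/C.O=C[CH:2]=[CH2:5]`

Two bonds have to be made here: C1-C2 forms and C3-C5 forms. They join the ends of the diene `C/[CH:1]=[CH:8]/[CH:9]=[CH:3]/OC` to the two alkene carbons of `[CH2:5]=[CH:2]C=O`. Within the diene, C1-C8 drops to a single bond and C9-C3 drops to a single bond, while C8-C9 rises to a double bond. In the other partner C2-C5 drops to a single bond. The product `CO[C@@H:3]1[CH:9]=[CH:8][C@H:1](C)[C@@H:2](C=O)[CH2:5]1` holds a ring of six atoms, with the methoxy group on C3, the methyl group on C1 and the aldehyde group on C2. At the saddle point the reacting atoms form a ring of six atoms, in the exo arrangement with the diene s-cis.

How high is the barrier of this step? That question splits at once into others. In which kind of energy is it quoted, and from where is it counted?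

A convention comes ahead of any value: what follows is electronic energy at ωB97M-V/def2-TZVP on geometries from B3LYP-D3(BJ)/def2-SVP in the gas phase wherever nothing else is named, with each barrier counted from the separated molecules. Under it the saddle point stands at a barrier in electronic energy above the separated molecules at ωB97M-V/def2-TZVP//B3LYP-D3(BJ)/def2-SVP in the gas phase that comes to 18.4 kcal/mol.

What does the zero-point energy do to this value? The computed answer is a barrier in electronic energy with zero-point energy above the separated molecules at ωB97M-V/def2-TZVP//B3LYP-D3(BJ)/def2-SVP in the gas phase that comes to 19.9 kcal/mol.

What does the thermal correction bring? For this step the frequencies lead to a barrier in enthalpy above the separated molecules at ωB97M-V/def2-TZVP//B3LYP-D3(BJ)/def2-SVP in the gas phase that comes to 19.2 kcal/mol. The enthalpy of activation is the difference in heat content between the saddle point and the starting point, made up of the electronic energy, the zero-point energy and the thermal terms at the chosen temperature.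

How does the free energy compare? With all modes harmonic, the calculation finds a barrier in free energy (harmonic, 1 atm) above the separated molecules at ωB97M-V/def2-TZVP//B3LYP-D3(BJ)/def2-SVP in the gas phase that comes to 32.7 kcal/mol.

Does the treatment of the low modes matter? Handling them after Grimme yields a barrier in free energy (low modes after Grimme, 1 atm) above the separated molecules at ωB97M-V/def2-TZVP//B3LYP-D3(BJ)/def2-SVP in the gas phase that comes to 33.2 kcal/mol.

What does the standard state change? Keeping that treatment of the low modes, the other standard state brings a barrier in free energy (low modes after Grimme, 1 M) above the separated molecules at ωB97M-V/def2-TZVP//B3LYP-D3(BJ)/def2-SVP in the gas phase that comes to 31.3 kcal/mol.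

The kinds of energy have been gone through, and the starting point remains. Where else can the count begin, and what is the bare electronic barrier from there? From the optimised complex the climb is a barrier in electronic energy above the complex of the two partners at ωB97M-V/def2-TZVP//B3LYP-D3(BJ)/def2-SVP in the gas phase that comes to 18.0 kcal/mol.

And the free energy from the same zero? There the step shows a barrier in free energy (low modes after Grimme, 1 atm) above the complex of the two partners at ωB97M-V/def2-TZVP//B3LYP-D3(BJ)/def2-SVP in the gas phase that comes to 20.4 kcal/mol.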